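The reaction as drawn is `C[C:6]#[N+:2][CH2-:1].COC(OC)[C:8](C)=[CH2:4]>>COC(OC)[C@@:8]1(C)[C:6](C)=[N:2][CH2:1][CH2:4]1`. The left partner has a reacting chain of three atoms, C6, N2 and C1. C6 carries a methyl group and is drawn with a triple bond to N2, which bears a formal positive charge. C1 is a methylene carbon bonded to N2, and it bears a formal negative charge. The right partner is an alkene. Its inner carbon, C8, carries a methyl group and a carbon with two methoxy groups, whereas C4 at the other end is a methylene end that bears two hydrogens.

As drawn, from left to right, this step is a 1,3-dipolar cycloaddition of a nitrile ylide to an alkene.

Two bonds form: C6-C8 joins the methyl-bearing carbon of the left partner to the substituted alkene carbon, and C1-C4 joins the two methylene carbons. C8-C4 drops to a single bond, and C6-N2 drops from a triple to a double bond. The product is drawn with a five-membered ring of one nitrogen and four carbons. In that ring C8 stands between C6 and C4 and holds both of its substituents, and C1 stands between N2 and C4. C6 keeps its methyl group. The two formal charges are gone in the product as drawn.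

In what follows, energies are given in electronic energy at B3LYP-D3(BJ)/def2-SVP in the gas phase and a barrier is counted from the complex of the two partners, unless something else is named. Likewise, bond orders are Wiberg bond orders in the IAO basis. The atoms to look at are C6 and C8 on one side and C1 and C4 on the other, and the point at 1% of the stretch of the path in which the bonds change has an electronic energy at B3LYP-D3(BJ)/def2-SVP in the gas phase of 5.3 kcal/mol above the complex of the two partners, with 2.76 Å for C6-C8 (bond order 0.05), 2.96 Å for C1-C4 (0.05). In this calculation, the path runs in one stage.

Where does the transition state lie? The transition state lies at 40% of the stretch of the path in which the bonds change. How high is the barrier there? The calculation gives a 9.1 kcal/mol barrier above the complex of the two partners, in electronic energy at B3LYP-D3(BJ)/def2-SVP in the gas phase. Beside it stands a 10.3 kcal/mol barrier above the complex of the two partners, in electronic energy at ωB97M-V/def2-TZVP//B3LYP-D3(BJ)/def2-SVP in the gas phase. How far have the two forming bonds come at that saddle point? At the transition state the two forming bonds stand, on average, at 23% of their change in bond order; under 40% counts as early and over 60% as late, so it is early; the per cent of the stretch measures something else, the place on the way.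

C6-C8 and C1-C4 are the bonds to look at again, and the point at 49% of the stretch of the path in which the bonds change has an electronic energy at B3LYP-D3(BJ)/def2-SVP in the gas phase of 8.0 kcal/mol above the complex of the two partners, with 2.34 Å for C6-C8 (bond order 0.31), 2.36 Å for C1-C4 (0.37). The path goes on beyond the point at 49% of that stretch: the energy there is still 72.3 kcal/mol above the minimum at the product end of the path. The computed profile has a reaction energy of -64.3 kcal/mol between the minima at the two ends of the path, in electronic energy at B3LYP-D3(BJ)/def2-SVP in the gas phase. This step's reaction energy is better taken from ωB97M-V/def2-TZVP, which on the same geometries gives -72.6 kcal/mol.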